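One alkene carbon of the reactant bears a meta-chlorophenyl ring, and the other bears a methylene carbon that carries the azide group: `Clc1cccc(/[CH:2]=[CH:3]\[CH2:8][N:9]=[N+:4]=[N-:1])c1>>Clc1cccc([C@@H:2]([N:1]=[N+:4]=[N-:9])[CH:3]=[CH2:8])c1`. The step drawn here, read from left to right, is a [3,3]-sigmatropic shift of an allylic azide (Winstein rearrangement).

The aryl ring stands on C2 and the methylene carbon C8 stands on C3, and C2 and C3 each bear one hydrogen. The azide is attached to C8 through N9 and runs through the middle atom N4, with its formal positive charge, to the terminal atom N1. N1-C2 forms, joining the free end of the azide to the aryl-bearing carbon. N9-C8 breaks, parting the methylene carbon from nitrogen. C3-C2 drops to a single bond, and C8-C3 rises to a double bond. In the product, C2 is a stereocentre bearing the aryl ring, one hydrogen, N1 and C3; C8 is the terminal carbon of a new vinyl group, and N9 is the free end of the azide.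

Barriers from the reactant at its lowest located minimum, in electronic energy, in the gas phase, on geometries optimised at B3LYP-D3(BJ)/def2-SVP. This step's barrier is 26.5 kcal/mol at B3LYP-D3(BJ)/def2-SVP and 28.2 kcal/mol at ωB97M-V/def2-TZVP: it moves by +1.7 kcal/mol. In its class 141 steps are computed alike, median move +2.3 kcal/mol; eight of ten are found in the span from +1.5 kcal/mol to +3.1 kcal/mol: this step lies inside that span. Take what B3LYP-D3(BJ)/def2-SVP gives for the barrier of a next step computed alike, add the class's median, and the result estimates the ωB97M-V/def2-TZVP barrier within an allowance of 0.8 kcal/mol: the sum lay that near in eight of ten or more of the steps counted. Before anything is added, this step's two barriers stand 1.7 kcal/mol apart; after the median is added the sum, 28.8 kcal/mol, stands 0.6 kcal/mol away, within the allowance. This step is itself among the 141 steps counted.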